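The forecaster thought of a shuttle at the first look at this reaction: `CC(=O)c1csc(NC(=O)[C@H]2C[N@H+:10]([C@:8](Oc3ccccc3)(OC(C)(C)C)[O-:6])CCN2CCC2CCC(F)(F)CC2)n1.[c:9]1(=[O:2])cccc[nH:11]1>>c1(C(C)=O)nc(NC([C@H]2C[N:10]([C@:8](OC(C)(C)C)([OH:6])Oc3ccccc3)CCN2CCC2CCC(F)(CC2)F)=O)sc1.[OH:2][c:9]1[n:11]cccc1`. It reasoned that the pyridone should bridge the two charged sites of the substrate, with N11 giving H11 to O6 and O2 taking H10 from N10. The forecaster argued that separated charges in the gas phase would put the substrate very high in energy, so neutralising them should release a great deal. The forecaster assumed that short contacts between the two molecules would leave the heavy atoms little to move. The forecaster concluded that the saddle point should be early. The barrier was expected to be small. O6 was expected to be a very strong base and to pull on H11 first. The forecaster thought that H10 on N10 would be too weakly acidic to protonate a neutral carbonyl oxygen alone. H10 was expected to shift only as electron density gathered on O2 with the loss of H11. At the transition state the forecaster pictured H11 close to O6, at a length only moderately above a normal hydroxyl bond. H10 should sit nearer N10, with H10-O2 a short contact.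

The drawing itself fixes the bookkeeping: in the substrate N10 bears a positive charge and O6 a negative one, and C8 carries O6, a phenoxy group and a tert-butoxy group. O6-H11 and H10-O2 form, while N10-H10 and N11-H11 break. What happens here is a proton relay through 2-pyridone which converts a zwitterionic tetrahedral adduct into the neutral one.

The origin of the geometries and energies is a neural network potential named OrbMol v2. For the energies, the measure is gas-phase electronic energy, from the minimum on the reactant side; at the start of the path the molecules form a single complex. The calculation arrives at a barrier that comes to 7.7 kcal/mol. The blind guess of 3.0 kcal/mol for the barrier lies 4.7 kcal/mol under the calculated value. For the step as a whole the calculation records a reaction energy that comes to -0.6 kcal/mol between the two end minima, with the products still together as one complex. At this level, and between these minima, the step releases less energy than the forecaster expected. Only one starting conformer and arrangement of the partners was followed.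

Now to the hydrogens. The two bonds that must break are N10-H10 at 1.04 Å at the start of the path and N11-H11 at 1.04 Å at the reactant end of the path. The optimised saddle point then has N10-H10 at 1.23 Å in the transition state and N11-H11 at 1.30 Å at the saddle. GFN2-xTB supplied the bond orders, of Wiberg's kind. Those same two bonds carry N10-H10 with a bond order of 0.51 in the transition state and N11-H11 with a bond order of 0.41. Beside them stand O6-H11 with a bond order of 0.46 and H10-O2 with a bond order of 0.37. The two carbon-oxygen bonds appear as C8-O6 with a bond order of 1.14 and O2-C9 with a bond order of 1.34.

The two new bonds measure O6-H11 at 0.99 Å at the product end and H10-O2 at 0.98 Å at the path's product end. On the oxygen that receives H11, the saddle point has O6-H11 at 1.19 Å at the saddle point. The guess of 1.17 Å for O6-H11 is 0.02 Å shorter than the calculated value. The pyridone oxygen shows an H10-O2 length of 1.28 Å in the transition structure. The guess of 1.45 Å for H10-O2 is 0.17 Å longer than the calculated value. The potential aims to copy ωB97M-V with def2-TZVPD. To agree with DFT on like steps, the energy of the saddle point was lowered by three tenths of a kcal/mol. Zero-point energy is missing from the electronic energies, and a hydrogen moves in this step.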